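Bonds to sort out in this one, going by `c1coc([C:6]#[CH:7])n1.C[S:5][OH:1]>>C[S@:5]([C:6](c1ncco1)=[CH2:7])=[O:1]`: two form and one breaks. H1 comes off O1, where O1-H1 breaks, and goes onto C7, where C7-H1 forms; S5 goes onto C6, where C6-S5 forms.

The alkyne partner is an ethynyl oxazole. Its ring has five atoms: three carbons, one oxygen and one nitrogen. The ethynyl group hangs on the ring carbon between the oxygen and the nitrogen. C6 is the inner alkyne carbon, bonded to that ring carbon, and C7 is the terminal one, carrying a single hydrogen of its own. The other partner is methanesulfenic acid: S5 carries a methyl group and O1, and O1 carries H1.

New in the product, a vinyl sulfoxide: C6 and C7 are joined by a double bond in place of the triple bond, C7 is a methylene end, and O1 is double-bonded to S5.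

Of this reaction's class 37 reactions are computed by us and summarised on a card (the numbers of one class's reactions, counted together); each is, as drawn, a syn addition of a sulfenic acid to an alkyne over five centres, giving the vinyl sulfoxide; without exception they pair ethyne with a sulfenic acid, or a terminal alkyne with methanesulfenic acid or another sulfenic acid; their size: 10 to 16 non-hydrogen atoms in all. From member to member of the card the group on the triple bond and the group on the sulfur of a sulfenic acid change. The level is ωB97M-V/def2-TZVP//B3LYP-D3(BJ)/def2-SVP in the gas phase, the energies are electronic, and a barrier counts from the separated molecules. The barriers on the card centre on a median of 13.1 kcal/mol and, for eight of ten, stay between 11.6 kcal/mol and 16.1 kcal/mol. Estimating each member by the median of all the others gives a mean absolute error of 1.6 kcal/mol, and 73% of the members come out within two kcal/mol. Made without this reaction, the estimate is 13.1 kcal/mol. Computed for this reaction itself, the barrier is 7.5 kcal/mol. Against the card's middle eight tenths this barrier lies under the span's lower end. The estimate stands 5.6 kcal/mol too high, which is larger than the 1.6 kcal/mol that the card errs by on the mean. At the saddle point, eight of ten of the card's reactions show C7-H1 at 1.38 Å to 1.49 Å; estimate 1.44 Å, calculation 1.62 Å; eight of ten of the card's reactions show C6-S5 at 2.36 Å to 2.46 Å; estimate 2.40 Å, calculation 2.32 Å; eight of ten of the card's reactions show O1-H1 at 1.13 Å to 1.21 Å; estimate 1.17 Å, calculation 1.07 Å.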